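The forecaster thought of the trifluoromethyl radical before anything else, and it reasoned that this partner would be strongly electrophilic. The step is drawn as `C(CC)CCn1[c:3]2[cH:1][c:8](nn2c(c(C(=O)NC2CCCCCC2)c1)=O)CC.F[C:7](F)F>>CC[C:8]1[C@H:1]([C:7](F)(F)F)[C:3]2N(C(C(C(NC3CCCCCC3)=O)=CN2CCCCC)=O)N=1`. As drawn, the step is an attack of a small carbon radical at a carbon of a five-membered aromatic ring. The bond C1-C7 forms. In the substrate C1 carries a hydrogen and lies between C3 and C8, and C8 bears the ethyl group.

The forecaster judged C1 to be the most electron-rich carbon of the heterocycle. It reasoned that the ring nitrogens would push density towards C1, and that the ethyl group would add slight donation. It assumed that the ring carbonyl and the carboxamide would withdraw density mainly from the six-membered ring. The forecaster argued that the match between an electron-poor radical and this nucleophilic carbon should lower the barrier. It expected a strong new carbon-carbon bond and a well stabilised radical to make the addition clearly exergonic. The forecaster inferred that the transition state should therefore be early, with the forming C1-C7 bond long. It reasoned that the free energy barrier would come mainly from the entropy lost when two molecules combine at the standard state.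

Turning to the energies, values are gas-phase free energy (298 K, 1 atm, Grimme's treatment of low modes), counted from the separated molecules. The coordinates and energies were produced by the neural network potential OrbMol v2.

The calculation arrives at a barrier of 15.7 kcal/mol. The blind guess of 10.0 kcal/mol for the barrier lies 5.7 kcal/mol under the calculated value. For the step as a whole, the computed value is a -3.5 kcal/mol reaction energy between the separated, relaxed molecules of both sides. The barrier rests on one initial conformer.

The geometry remains, and the ring bonds at C1 come up for discussion now: in the drawn product, C1-C3 and C8-C1 each drop to a single bond. The optimised reactant has C1-C3 measuring 1.37 Å in the path's first minimum and a C8-C1 distance of 1.42 Å at the path's reactant end. The transition state has C1-C3 measuring 1.40 Å at the saddle and a C8-C1 distance of 1.46 Å at the transition state. The product has C1-C3 at 1.48 Å at the path's product end and a C8-C1 distance of 1.53 Å in the path's last minimum.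

The new bond is the remaining question. In the product the two carbons stand at a C1-C7 distance of 1.54 Å at the product end of the path. The saddle point itself shows C1-C7 at 2.12 Å in the transition structure. The guess of 2.32 Å for C1-C7 is 0.20 Å longer than the calculated value. The potential approximates ωB97M-V with def2-TZVPD. To agree with DFT on similar steps, the energy of the separated reactants was raised by four tenths of a kcal/mol.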